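`CC(C)(C)C1([S@@H+:6][SiH2-:8])CC1`

Si8-H6 is the bond that has to form and S6-H6 is the bond that has to break, and you can read both off the drawing of this step: `CC(C)(C)C1([S@@H+:6][SiH2-:8])CC1>>CC(C)(C)C1([S:6][SiH3:8])CC1`. Take a moment with it. H6 starts on S6, which carries a formal plus charge, and Si8, bonded to S6, carries a formal minus charge. What has to happen? H6 moves from S6 to Si8 in the same step, and both formal charges are gone in the product, `CC(C)(C)C1(S[SiH3])CC1`.

Now look at the partner reaction: `Brc1ccc(C2([S@H+:6][SiH2-:8])CC2)cc1>>Brc1ccc(C2([S:6][SiH3:8])CC2)cc1`. What did we change? One group and nothing else. You find a three-membered carbon ring in both drawings. One ring carbon bears the sulfur, and that carbon also bears the group we varied: tert-butyl in one reaction, 4-bromophenyl in the other. Where does that put the change? The group stands on the ring carbon bonded to S6: next to an atom that loses a bond, and on neither S6 nor Si8 itself.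

Two questions are open now. What does the swap do to the barrier? And what does it do at the transition state, to S6-H6 and to Si8-H6?

Start with the barrier. For everything that comes, energies are given in electronic energy at ωB97M-V/def2-TZVP//B3LYP-D3(BJ)/def2-SVP in the gas phase and a barrier is counted from the reactant at its lowest located minimum, unless something else is named. In the calculation, from the tert-butyl member to the 4-bromophenyl member the barrier in electronic energy above the reactant at its lowest located minimum at ωB97M-V/def2-TZVP//B3LYP-D3(BJ)/def2-SVP in the gas phase goes down by 2.2 kcal/mol, from 21.8 kcal/mol to 19.6 kcal/mol.

Then the transition states, one member at a time. You need a definition for that: the charges are IAO charges and the bond orders are of Wiberg's kind, in the IAO basis, at B3LYP-D3(BJ)/def2-SVP. Which bonds do you ask about? S6-H6 stands on the atom beside the changed group, and its partner is Si8-H6. How do the two compare in the tert-butyl member? Si8-H6 and S6-H6 are about equally far along at the transition state of the tert-butyl member. And in the 4-bromophenyl member? Si8-H6 and S6-H6 are about equally far along at the transition state of the 4-bromophenyl member. Where on the path does the saddle point stand? In the calculation, the transition state is central in both members. Set the members side by side, and the two members are about the same in the share of its change in bond order that Si8-H6 has made, the share of its change in bond order that S6-H6 has made, the charge on Si8 and the charge on H6, all at the transition state.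

One reacting atom remains to look at, S6, the atom beside the changed group. The optimised structures carry S6 with a charge of -0.03 e at the transition state of the tert-butyl member and S6 with a charge of -0.01 e at the transition state of the 4-bromophenyl member.

Where does the step end? The reaction energy in electronic energy between the reactant and the product, each at its lowest located minimum at ωB97M-V/def2-TZVP//B3LYP-D3(BJ)/def2-SVP in the gas phase for the 4-bromophenyl member, -45.5 kcal/mol, is lower than that for the tert-butyl member, -43.4 kcal/mol.

Last, the barrier once more, for you to set beside the pair of values you met at the start: the barrier in electronic energy above the reactant at its lowest located minimum at B3LYP-D3(BJ)/def2-SVP in the gas phase for the tert-butyl member, 17.5 kcal/mol, is higher than that for the 4-bromophenyl member, 15.2 kcal/mol.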